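Start with the structures: `CN(C)[Si:9]N(C)C.C[SiH3:8]>>CN(C)[SiH:9](N(C)C)[SiH2:8]C`. On Si9 sit two dimethylamide groups, and as drawn these are its two bonds. On Si8 sit a methyl group and three hydrogens, one of them H8, which makes four bonds. On the right-hand side, Si9 carries four bonds: the two to the dimethylamide groups, one to Si8 and one to the former H8. So Si9-Si8 forms, Si9-H8 forms and Si8-H8 breaks, while the methyl group stays on Si8. As drawn, from left to right, this step is an insertion of a silylene into the Si-H bond of a hydrosilane. The silylene in this step bears a hetero atom on its silicon.

What has to be known before a barrier for this step can be taken at face value? First, where its structures come from. The saddle point and the minima on both sides were optimised at B3LYP-D3(BJ)/def2-SVP in the gas phase, and every other level here is a single point on those geometries. Next, how high is the saddle point, and where do the products lie? Barriers are counted from the separated molecules; unless something else is named they are given in electronic energy, in the gas phase, at B3LYP-D3(BJ)/def2-SVP. The calculation finds a barrier of 21.7 kcal/mol in electronic energy above the separated molecules at B3LYP-D3(BJ)/def2-SVP in the gas phase. The step as a whole comes with a -28.2 kcal/mol reaction energy in electronic energy between the separate, relaxed molecules of the two sides at B3LYP-D3(BJ)/def2-SVP in the gas phase.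

A sceptic stops at one level and asks what another gives on the same geometries. Take B3LYP/6-31G(d) next. This single point yields a barrier of 28.7 kcal/mol in electronic energy above the separated molecules at B3LYP/6-31G(d)//B3LYP-D3(BJ)/def2-SVP in the gas phase. For the two ends of the step it gives a -20.4 kcal/mol reaction energy in electronic energy between the separate, relaxed molecules of the two sides at B3LYP/6-31G(d)//B3LYP-D3(BJ)/def2-SVP in the gas phase. How large is the shift against the geometry's own level? In electronic energy in the gas phase, the change from B3LYP-D3(BJ)/def2-SVP to B3LYP/6-31G(d)//B3LYP-D3(BJ)/def2-SVP raises the barrier, counted from the separated molecules, by 7.0 kcal/mol.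

What, then, does a different method give on that same basis set? The level to ask is M06-2X/6-31G(d). Its single point comes to a barrier of 22.8 kcal/mol in electronic energy above the separated molecules at M06-2X/6-31G(d)//B3LYP-D3(BJ)/def2-SVP in the gas phase. The two ends of the step stand at a -26.8 kcal/mol reaction energy in electronic energy between the separate, relaxed molecules of the two sides at M06-2X/6-31G(d)//B3LYP-D3(BJ)/def2-SVP in the gas phase.

Two levels remain. What does each of them say? The first yields a barrier of 20.3 kcal/mol in electronic energy above the separated molecules at ωB97X-D/def2-SVP//B3LYP-D3(BJ)/def2-SVP in the gas phase. Its figure for the whole step is a -31.1 kcal/mol reaction energy in electronic energy between the separate, relaxed molecules of the two sides at ωB97X-D/def2-SVP//B3LYP-D3(BJ)/def2-SVP in the gas phase. Measured against the geometry's own level, in electronic energy in the gas phase, the change from B3LYP-D3(BJ)/def2-SVP to ωB97X-D/def2-SVP//B3LYP-D3(BJ)/def2-SVP lowers the barrier, counted from the separated molecules, by 1.4 kcal/mol. The second yields a barrier of 22.2 kcal/mol in electronic energy above the separated molecules at ωB97X-D/6-311+G(d,p)//B3LYP-D3(BJ)/def2-SVP in the gas phase. For the whole step it gives a -28.9 kcal/mol reaction energy in electronic energy between the separate, relaxed molecules of the two sides at ωB97X-D/6-311+G(d,p)//B3LYP-D3(BJ)/def2-SVP in the gas phase. The same question of the shift remains for this last level. In electronic energy in the gas phase, the change from B3LYP-D3(BJ)/def2-SVP to ωB97X-D/6-311+G(d,p)//B3LYP-D3(BJ)/def2-SVP moves the barrier, counted from the separated molecules, by 0.5 kcal/mol, which counts as about the same.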